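`C[C@@H:2]1[CH:4]=[C:7](Oc2ccccc2)[CH2:5][N:9]=[N:1]1`

A methyl group and one hydrogen sit on C2, the ring carbon bonded to N1 and C4. C5, bonded to N9, is a methylene carbon with two hydrogens and no other substituent. Its neighbour C7 bears a phenoxy group, attached through oxygen, and C4 carries one hydrogen. The reactant `C[C@@H]1C=C(Oc2ccccc2)CN=N1` is a six-membered ring that contains two adjacent nitrogen atoms, two double bonds and one stereogenic carbon. In the labelled form `C[C@@H:2]1[CH:4]=[C:7](Oc2ccccc2)[CH2:5][N:9]=[N:1]1`, the ring runs through C2, C4, C7, C5, N9 and N1 and back to C2, with the double bonds drawn between C4 and C7 and between N9 and N1. The whole change is written as `C[C@@H:2]1[CH:4]=[C:7](Oc2ccccc2)[CH2:5][N:9]=[N:1]1>>C/[CH:2]=[CH:4]/[C:7](Oc1ccccc1)=[CH2:5].[N:9]#[N:1]`. In this step, C2-N1 breaks and C5-N9 breaks, so the ring opens and both nitrogen atoms leave as one molecule. Within the carbon chain that remains, C2-C4 rises to a double bond, C7-C5 rises to a double bond, and C4-C7 drops to a single bond. Between the departing nitrogen atoms, N9-N1 rises to a triple bond. The organic product `[CH2:5]=[C:7](/[CH:4]=[CH:2]/C)Oc1ccccc1` is an open-chain conjugated diene, its four diene carbons in the order C2, C4, C7, C5. The methyl group stays on C2, now at one end of the diene, and the double bond at that end is drawn trans. The phenoxy group stays on the inner carbon C7, with its phenyl ring unchanged. C5 is the methylene carbon at the other end. C2 has lost its stereogenic character. The second product, `[N:9]#[N:1]`, is dinitrogen, made up of N9 and N1.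

For this reaction's class there is a card, counted over 36 reactions that we computed ourselves; as drawn, each is a retro-Diels-Alder loss of dinitrogen from a 3,6-dihydropyridazine to a diene, and each has a path that joins its two ends; all of them are computed here along the path that forms the new stereogenic double bond in the (E) form, start from a 3,6-dihydropyridazine with groups beside nitrogen and on the double bond, and vary in the group on a double-bond carbon of 3,6-dihydropyridazine, with a fixed methyl group on the saturated ring carbon on the far side of the double bond. The level is ωB97M-V/def2-TZVP//B3LYP-D3(BJ)/def2-SVP in the gas phase, the energies are electronic, and a barrier counts from the minimum at the reactant end of the path. Eight of ten barriers of the card lie between 11.6 kcal/mol and 12.9 kcal/mol; the median is 12.3 kcal/mol. As an estimate for a member left out, the median of the others has a mean absolute error of 0.5 kcal/mol; for 97% of the members it lies within two kcal/mol. For this reaction the estimate, the median of the other members, is 12.3 kcal/mol. Computed for this reaction itself, the barrier is 11.9 kcal/mol. That lies inside the span of the card's middle eight tenths. The estimate missed by 0.4 kcal/mol, too high; that is about as large as the card's mean error of 0.5 kcal/mol. At the saddle point, for C2-N1 eight of ten of the card's reactions have 1.84 Å to 1.90 Å, the card estimates 1.88 Å, and the calculation gives 1.83 Å; for C5-N9 eight of ten of the card's reactions have 1.74 Å to 1.81 Å, the card estimates 1.77 Å, and the calculation gives 1.82 Å. By how far its bonds have changed, this is an early transition state.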